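Here is the step as we have it on the board: `CC[C@@H]1[C@@H]([N+](=O)[O-])[C@H:5]2[CH:2]=[N:1][C@:7]1(C)[N:9]=[N:6]2>>CC[C@@H]1[C@@H]([N+](=O)[O-])[CH:5]=[CH:2][N:1]=[C:7]1C.[N:6]#[N:9]`. The first thing the forecaster thought was that the step should be driven by the very stable triple bond of dinitrogen, together with conjugation of a new carbon-carbon double bond with the imine.

The step drawn here, read from left to right, is a retro-Diels-Alder loss of dinitrogen from the bicyclic adduct of an azine and an alkene.

Let us slow down and read the drawing for ourselves. C5 and C7 are the bridgeheads of the bicycle. Three bridges run between them: the azo unit of N6 and N9, the imine of C2 and N1, and a pair of carbons, one with the nitro group and one with the ethyl group. The nitro-bearing carbon is bonded to C5, and the ethyl-bearing carbon is bonded to C7. C7 also carries a methyl group, and C5 carries a hydrogen. Two bonds must break, C7-N9 and N6-C5. In the six-membered product ring, C5-C2 and C7-N1 are drawn as double bonds and C2-N1 as a single bond, while N9-N6 leaves as the triple bond of dinitrogen.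

What should a mind do with that, given only these structures? The forecaster reasoned that the step would be strongly exothermic. It reasoned that the barrier should be that of a thermal loss of nitrogen from a cyclic azo compound, with some extra relief from the bicyclic frame. The forecaster expected the two bonds to stretch unequally, with C7-N9 clearly the longer at the transition state. The forecaster reasoned that the methyl group on C7 and the lone pair of the adjacent N1 should stabilise radical or cationic character as that bond stretches. The forecaster thought that C5 should get no comparable help from its neighbour with the electron-withdrawing nitro group. N6-C5 was expected to stay comparatively short. The transition state should come early along the path, since the step was expected to release so much energy. The forecaster guessed a figure for the barrier and a figure for each of the two bonds.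

Now we open the calculation, and we take the geometry before any energy. The calculation locates a saddle point with a single imaginary frequency of 481i cm-1, and the path has a single stage.

We begin with the bond at the methyl-bearing bridgehead. Along the path we find a C7-N9 distance of 1.52 Å at the reactant end of the path and then a C7-N9 distance of 1.77 Å at the transition state. The forecast of 2.20 Å for C7-N9 is 0.43 Å longer than the calculated value.

On the other side of the bicycle the calculation has an N6-C5 distance of 1.52 Å at the reactant end of the path and then an N6-C5 distance of 1.84 Å at the transition state. The forecast of 1.90 Å for N6-C5 is 0.06 Å longer than the calculated value and counts as a hit. Side by side, C7-N9 at the transition state, 1.77 Å, is shorter than N6-C5, 1.84 Å. The forecast that C7-N9 would be clearly the longer of the two does not hold.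

How far has the bonding changed at that point? The bond orders are of Wiberg's kind, in the IAO basis and the charges are IAO charges, at B3LYP-D3(BJ)/def2-SVP. For the two breaking bonds, the bond order of C7-N9 at the transition state, 0.60, and that of N6-C5, 0.58, are about the same. The azo unit stands with N9-N6 with a bond order of 2.32 at the transition state. Around the ring we read C7-N1 with a bond order of 1.21, C5-C2 with a bond order of 1.22 and C2-N1 with a bond order of 1.62. Then comes the motion across the saddle point: C7-N9 makes up 45% of the stretching of the two breaking bonds in the imaginary mode, and N6-C5 makes up 55% of the stretching of the two breaking bonds in the imaginary mode. In terms of progress, C7-N9 has covered 34% of the way to its product bond order at the transition state, and N6-C5 has covered 38% of the way to its product bond order. On average the two breaking bonds stand at 36% of their change in bond order. On the look of the saddle point, the blind forecast that the transition state would be early holds: the saddle point is early.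

That leaves the energies. The level is ωB97M-V/def2-TZVP//B3LYP-D3(BJ)/def2-SVP in the gas phase and the energies are given in electronic energy, unless something else is named; a barrier is counted from the reactant at its lowest located minimum. For the overall change we write down a reaction energy in electronic energy between the separate, relaxed molecules of the two sides at ωB97M-V/def2-TZVP//B3LYP-D3(BJ)/def2-SVP in the gas phase that comes to -36.7 kcal/mol.

How high is the climb? The barrier in electronic energy above the reactant at its lowest located minimum in the gas phase, always with the saddle point and the minima on both sides as optimised at B3LYP-D3(BJ)/def2-SVP, comes to 6.3 kcal/mol at B3LYP-D3(BJ)/def2-SVP, 4.4 kcal/mol at B3LYP-D3(BJ)/def2-TZVP, 9.5 kcal/mol at PBE0-D3(BJ)/def2-SVP, 8.1 kcal/mol at PBE0-D3(BJ)/def2-TZVP and 9.3 kcal/mol at ωB97M-V/def2-TZVP. The blind forecast of 27.0 kcal/mol for the barrier in electronic energy above the reactant at its lowest located minimum at ωB97M-V/def2-TZVP//B3LYP-D3(BJ)/def2-SVP in the gas phase lies 17.7 kcal/mol over the calculated value.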